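On seeing the structures, the forecaster reasoned that a four-centre exchange of this kind would have no easy route of its own. It reasoned that the step would have to be carried by the polarization of the two molecules. The drawn structures say what has to happen. One molecule, `[H]/N=[CH:4]\[CH:8]=O`, carries an imine carbon C4 and an aldehyde carbon C8 joined directly to each other. The other, `C/[CH:7]=[CH:5]\N`, has a double bond between C7, which bears the methyl group, and C5, which bears the amino group. In the product `[H]/N=[CH:4]\[C@@H:7](C)[C@@H:5](N)[CH:8]=O` the two carbons of the former double bond stand between C4 and C8. C5-C8 forms, C7-C4 forms, and C8-C4 breaks.

The forecaster thought that C7 would be the nucleophilic end of its molecule and that C4 would be the electrophilic site of the other. It expected the motion to begin with attack of C7 on C4. The formyl unit was then expected to shift from C4 toward C5 as the link between C4 and C8 gave way. The new bond at C4 should therefore be some way along at the saddle point, and the bond between C4 and C8 should be stretched yet still present. The forecaster argued that the cleavage of a single bond in the same event would make the climb costly despite the matching polarities. The forecaster pictured a geometry lying midway between the two ends of the path, and it guessed a central transition state.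

Now the names: partner A is `[H]/N=[CH:4]\[CH:8]=O`, which bears C4 and C8, and partner B is `C/[CH:7]=[CH:5]\N`, which bears C5 and C7. At the saddle point the reacting atoms form a ring of four atoms, and the vibrational analysis shows a single imaginary frequency of 936i cm-1. The optimised structure has C7-C4 measuring 2.21 Å at the transition state. The forecast of 2.05 Å for C7-C4 is 0.16 Å shorter than the calculated value. The bond that joins the two carbons of partner A comes next, with C8-C4 measuring 1.50 Å at the reactant end of the path and C8-C4 measuring 1.77 Å at the transition state. For this distance, the forecast of 2.10 Å for C8-C4 is 0.33 Å longer than the calculated value. The remaining contact appears with C5-C8 measuring 1.68 Å.

How far have the bonds come? Throughout, charges are IAO charges and bond orders are Wiberg bond orders in the IAO basis. By this count C5-C8 has made 72% of its change in bond order at the transition state, while C7-C4 has made 25% of its change in bond order. The forecast that attack of C7 on C4 would come first does not hold: C5-C8 is further along. For the bond that gives way, C8-C4 has made 39% of its change in bond order. In the calculation, on average the three forming and breaking bonds stand at 45% of their change in bond order. The blind forecast that the transition state would be central holds: the transition state is central.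

How high is the climb? As a convention, barriers are counted from the separated molecules; unless something else is named they are given in electronic energy, in the gas phase, at B3LYP-D3(BJ)/def2-SVP. Single points on the same structures yield a barrier of 59.8 kcal/mol in electronic energy above the separated molecules at M06-2X/def2-TZVP//B3LYP-D3(BJ)/def2-SVP in the gas phase. A second functional returns a barrier of 60.5 kcal/mol in electronic energy above the separated molecules at ωB97M-V/def2-TZVP//B3LYP-D3(BJ)/def2-SVP in the gas phase. Split into the parts of each partner, the 44.5 kcal/mol of electronic energy to distort partner A, the 18.9 kcal/mol of electronic energy to distort partner B and the electronic interaction energy of -5.8 kcal/mol between them add up to the barrier of 57.6 kcal/mol in electronic energy above the separated molecules at B3LYP-D3(BJ)/def2-SVP in the gas phase. On the height, the blind forecast of 42.0 kcal/mol for the barrier in electronic energy above the separated molecules at B3LYP-D3(BJ)/def2-SVP in the gas phase lies 15.6 kcal/mol under the calculated value.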